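`O=[C:9]1[O:6][CH:5](O)[CH2:2]1`

Look at C5-C2, C9-O6, C2-C9 and C5-O6, the four bonds that change in this reaction: `O=[C:9]1[O:6][CH:5](O)[CH2:2]1>>O[CH:5]=[O:6].O=[C:9]=[CH2:2]`. The class of this step gathers steps that start from one molecule, drawn from two public data sets and recomputed at one level, in each of which, as here, a carbon-carbon bond breaks, a carbon-oxygen bond breaks, a carbon-carbon single bond becomes a double bond and a carbon-oxygen single bond becomes a double bond. Of a structure only the changing bonds, and which of them have an atom in common, decide on membership; 9 non-hydrogen atoms is the largest member's size.

What is the reactant? It is a lactone with a four-membered ring, and the ring runs through C9, O6, C5 and C2. C9 is the carbonyl carbon, and it carries a double bond to an oxygen outside the ring. O6 is the ring oxygen, bonded to C9 and C5. C5 bears a hydroxyl group and one hydrogen. C2 is a methylene carbon bonded to C5 and C9.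

What has to happen at these atoms? C5-C2 breaks and C9-O6 breaks. These are opposite sides of the ring, so two separate molecules result. C2-C9 rises to a double bond, and C5-O6 rises to a double bond. And what do you get? You get formic acid, where C5 now bears a double bond to O6, and ketene, where C9 now bears a double bond to C2. Which ring belongs to the saddle point? There, the reacting atoms C2, C5, O6 and C9 form a ring of four atoms.

Measured from the minimum at the reactant end of the path, the two barriers share one level, B3LYP-D3(BJ)/def2-SVP in the gas phase, which also gave geometries and harmonic frequencies; in this class one molecule passes through the saddle point. Vibrations keep half a quantum each even at absolute zero: the zero-point energy; its change on the way to the saddle point goes into the barrier. A correction of -2.4 kcal/mol leads from this step's barrier of 40.2 kcal/mol in electronic energy to 37.8 kcal/mol with zero-point energy. In the 90 steps counted for this class the median correction is -3.1 kcal/mol, four in five from -4.0 kcal/mol to -2.4 kcal/mol; this step's correction lies at the upper end of that range. For a further step of the class: its electronic barrier less 3.1 kcal/mol, margin 0.9 kcal/mol: enough in at least four of five counted steps. What the median correction gives here, 37.1 kcal/mol, misses the computed 37.8 kcal/mol by 0.7 kcal/mol: inside the margin.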